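`C[C:1]1=[CH:7][C@H:8](c2ncco2)[O:6]1`

A methyl group sits on C1 and an oxazole ring on C8 in the step `C[C:1]1=[CH:7][C@H:8](c2ncco2)[O:6]1>>C[C:1](/[CH:7]=[CH:8]\c1ncco1)=[O:6]`. As drawn, from left to right, this step is a four-electron ring opening of a 2H-oxete.

The reactant is a four-membered ring of C1, C7, C8 and O6. C1 and C7 are joined by the ring's one double bond, and O6 links C1 to C8 through two single bonds. C1 carries no hydrogen: its three neighbours are the methyl carbon, C7 and O6. C7 bears one hydrogen and no other substituent. C8 is the one tetrahedral ring carbon and the stereocentre of the molecule; beside its ring neighbours C7 and O6, it bears one hydrogen and the oxazole. That oxazole is a five-membered ring holding one nitrogen and one oxygen, and it is attached to C8 through the carbon that stands between those two heteroatoms. No atom of the methyl group or of the oxazole carries a label, and no bond within them changes as drawn. Neither molecule carries a formal charge, and the two are isomers.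

Across the step, O6-C8 breaks. O6-C1 rises to a double bond, C7-C8 rises to a double bond, and C1-C7 drops to a single bond. The product is an open chain: C1 is a ketone carbon bearing the methyl group, and C8 is a trigonal carbon bearing one hydrogen and the oxazole, with its stereocentre gone. The new C7-C8 double bond is drawn cis, with C1 and the oxazole on the same side.

Electronic energies in the gas phase, barriers from the reactant at its lowest located minimum; both levels on geometries from B3LYP-D3(BJ)/def2-SVP. At B3LYP-D3(BJ)/def2-SVP this step's barrier is 25.6 kcal/mol, at ωB97M-V/def2-TZVP 31.2 kcal/mol: a move by +5.6 kcal/mol. That move has a median of +3.3 kcal/mol in its class (206 steps computed alike) and runs from +2.5 kcal/mol to +4.7 kcal/mol in eight of ten: this step lies over the upper end of that span. What to allow for on a next step of this class computed alike: 1.4 kcal/mol around the barrier at B3LYP-D3(BJ)/def2-SVP with the class's median added, as in eight of ten or more of these steps. On this step itself 25.6 kcal/mol with the median added gives 28.9 kcal/mol, 2.3 kcal/mol from the 31.2 kcal/mol at ωB97M-V/def2-TZVP: outside that allowance.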